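Let's put the step on the board: `c1ccc2CN(C(=O)c3cc(C(C)C)c([c:1]c3)OC[CH:7]=[CH2:3])CCc2c1>>C1c2c(cccc2)CCN1C(c1cc(c2OC[C@@H:7]([c:1]2c1)[CH2:3])C(C)C)=O`. We begin with the neighbours of the reacting atoms. C1 is an aromatic ring carbon, drawn with an open valence and carrying no hydrogen. One of its ring neighbours bears the ether oxygen, which holds a methylene group, and that methylene is bonded to C7. C7 is the inner carbon of the allyl double bond and bears one hydrogen, while C3 is the terminal methylene. The oxygen-bearing ring carbon has an isopropyl group on its other side. Para to that carbon stands the amide carbonyl, whose nitrogen belongs to a tetrahydroisoquinoline ring.

Now the bonds. C7-C1 forms, and C3-C7 becomes single. As drawn, no bond breaks, and in the product C3 is a methylene end carrying the open valence. The drawing shows an attack of an aryl radical on an allyl group that closes a five-membered ring.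

What do we want to know? How far apart are C7 and C1 in the transition structure, and how much has C3-C7 stretched there? The computation shows C7-C1 of length 2.33 Å at the saddle point, beside C3-C7 measuring 1.34 Å in the transition state. Next to these numbers we write a C3-C7 distance of 1.32 Å at the start of the path. Then, on the other side of the step, we add a C7-C1 distance of 1.52 Å at the product end and a C3-C7 distance of 1.48 Å at the product end of the path.

How high is the step, and where does it come out? For the energies, the scale is gas-phase electronic energy, from the starting minimum. Both geometries and energies were produced by OrbMol v2, a neural network potential. The calculation yields a barrier of 2.3 kcal/mol. The balance of the step is a -35.3 kcal/mol reaction energy, from one end of the path to the other. The path began from one initial conformer. The potential aims to copy ωB97M-V with def2-TZVPD.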